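Study note on one step. The forecaster could see the structures, the bonds that change, the level and the medium; it could see no number of the calculation.

The step as drawn: `FC(F)(F)[C:5]([CH:7]=[CH2:9])=[CH2:4].O=C1OCC[C:2]1=[CH2:3]>>O=C1OCC[C@@:2]12[CH2:4][C:5](C(F)(F)F)=[CH:7][CH2:9][CH2:3]2`. As drawn, from left to right, this step is a Diels-Alder reaction. Partner A is `[CH2:9]=[CH:7][C:5](=[CH2:4])C(F)(F)F`, which bears C4, C5, C7 and C9, and partner B is `[CH2:3]=[C:2]1CCOC1=O`, which bears C2 and C3.

Reading the drawing: partner A is an open chain of C4, C5, C7 and C9, with double bonds C5-C4 and C9-C7 and the trifluoromethyl group on C5. Partner B has a five-membered lactone ring that contains C2, right next to the carbonyl carbon, and C3 is a methylene end joined to C2 by a double bond. Two bonds form, C9-C3 and C4-C2. C5-C4, C9-C7 and C3-C2 each drop to a single bond, and C7-C5 rises to a double bond. In the product C2 is bonded to four carbons, and a new six-membered ring shares that one atom with the lactone ring.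

From these structures one would expect the two forming bonds to come out unequal. The forecaster reasoned that C3 would be the open end, an unsubstituted terminal methylene carbon with the accepting orbital of partner B concentrated on it. The forecaster reasoned that C2 would offer less orbital density and cost more to approach, since it would become a fully substituted spiro centre. The forecaster thought that the trifluoromethyl group on C5 would add to the lag of C4-C2. So C9-C3 should be the shorter contact at the transition state, with C4-C2 trailing it.

For the barrier, the forecaster argued that the ester group of partner B should help. The trifluoromethyl group should pull density out of partner A and weaken the donor-acceptor match, and the quaternary centre at C2 should work against the reaction too. The forecaster expected a barrier a little below that of an unactivated pair. The forecaster pictured one bond well on its way and the other only beginning. The forecaster concluded that the transition state would be central.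

Now the calculation. Its transition state is endo, and the reacting atoms form a ring of six atoms.

The optimised structure has a C9-C3 distance of 2.14 Å at the transition state. The forecast of 2.15 Å for C9-C3 is 0.01 Å longer than the calculated value and counts as a hit. On the C2 side the structure shows a C4-C2 distance of 2.47 Å. The forecast of 2.45 Å for C4-C2 is 0.02 Å shorter than the calculated value and counts as a hit. The product has a C9-C3 distance of 1.54 Å at the product end of the path and a C4-C2 distance of 1.56 Å.

The bond orders are of Wiberg's kind, in the IAO basis and the charges are IAO charges, at B3LYP-D3(BJ)/def2-SVP. For the two forming bonds the structure shows a bond order of 0.41 for C9-C3 at the transition state and a bond order of 0.25 for C4-C2. C9-C3 has made 41% of its change in bond order, and C4-C2 has made 26% of its change in bond order. The two forming bonds have made 33% of their change in bond order on average. The three drawn double bonds stand at a bond order of 1.50 for C9-C7, a bond order of 1.55 for C5-C4 and a bond order of 1.48 for C3-C2. Partner A's middle bond comes next, a bond order of 1.32 for C7-C5. The blind forecast that the transition state would be central does not hold: this is an early transition state. Along the path the bonds change in one stage.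

Charge moves between the partners as well. Partner A has given up 0.05 e of charge at the transition state, and partner B has taken up 0.05 e of charge at the transition state.

That leaves the energies. Barriers are counted from the separated molecules; unless something else is named they are given in electronic energy, in the gas phase, at ωB97M-V/def2-TZVP//B3LYP-D3(BJ)/def2-SVP. Taking distortion, the electronic distortion energy of partner B at B3LYP-D3(BJ)/def2-SVP in the gas phase, 9.6 kcal/mol, is smaller than that of partner A, 16.9 kcal/mol. The 16.9 kcal/mol of electronic energy to distort partner A, the 9.6 kcal/mol of electronic energy to distort partner B and the electronic interaction energy of -16.3 kcal/mol between them add up to the barrier of 10.2 kcal/mol in electronic energy above the separated molecules at B3LYP-D3(BJ)/def2-SVP in the gas phase. The step as a whole has a reaction energy in electronic energy between the separate, relaxed molecules of the two sides at ωB97M-V/def2-TZVP//B3LYP-D3(BJ)/def2-SVP in the gas phase that comes to -51.5 kcal/mol.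

Two media are worth noting. Going from the gas phase to the SMD (solvation model based on density) continuum model of toluene at B3LYP-D3(BJ)/def2-SVP, in electronic energy, moves the barrier, counted from the separated molecules, by 0.3 kcal/mol, which counts as about the same. Going from the gas phase to the SMD (solvation model based on density) continuum model of acetonitrile at B3LYP-D3(BJ)/def2-SVP, in electronic energy, lowers the barrier, counted from the separated molecules, by 2.0 kcal/mol.

That leaves the barrier itself. Keeping the structures of the saddle point and of the minima on both sides as B3LYP-D3(BJ)/def2-SVP gave them, the barrier in electronic energy above the separated molecules in the gas phase is 10.2 kcal/mol at B3LYP-D3(BJ)/def2-SVP, 10.0 kcal/mol at B3LYP-D3(BJ)/6-31G(d), 14.5 kcal/mol at B3LYP-D3(BJ)/def2-TZVP, 14.5 kcal/mol at ωB97X-D/def2-SVP and 17.3 kcal/mol at ωB97M-V/def2-TZVP. The blind forecast of 19.0 kcal/mol for the barrier in electronic energy above the separated molecules at ωB97M-V/def2-TZVP//B3LYP-D3(BJ)/def2-SVP in the gas phase lies 1.7 kcal/mol over the calculated value and counts as a hit.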